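Question: for the step `C[C:9]1=[CH:6][CH:1]=[CH:4]CC1.C[C:5]#[C:3]C#N>>C[C@:9]12CC[C@H:4]([CH:1]=[CH:6]1)[C:5](C)=[C:3]2C#N`, what does each level of theory give for the barrier and the reaction energy, and how far does the barrier shift from one level to the next?

Two bonds have to be made, C9-C3 and C4-C5. C9 is the ring carbon that carries the methyl group of `C[C:9]1=[CH:6][CH:1]=[CH:4]CC1`, and C3 is the alkyne carbon that carries the cyano group of `C[C:5]#[C:3]C#N`. C4 is the ring carbon at the other end of the diene, and C5 carries the methyl group of the alkyne. No bond has to be broken outright; the others change their order. As drawn, C9-C6 and C1-C4 each drop to a single bond, C6-C1 rises to a double bond, and C3-C5 goes from a triple to a double bond. In `C[C:5]1=[C:3](C#N)[C@:9]2(C)[CH:6]=[CH:1][C@H:4]1CC2`, C9 and C4 are therefore bridgeheads, joined by three bridges of two carbons each: C6-C1, C3-C5 and the two methylene carbons of the starting ring.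

As drawn, from left to right, this step is a Diels-Alder reaction with an alkyne as the dienophile.

At the saddle point the reacting atoms form a ring of six atoms: C9, C6, C1, C4, C5 and C3. That saddle point and the minima on both sides were optimised at B3LYP-D3(BJ)/def2-SVP, and every other level is a single point on those geometries. What does going to each of the other levels do to the barrier? What do the barriers themselves come to? And what reaction energy does each level give?

As a convention for the whole answer, energies are given in electronic energy at B3LYP-D3(BJ)/def2-SVP in the gas phase and a barrier is counted from the separated molecules, unless something else is named.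

The shifts come one level at a time. For the first of the single-point levels, in electronic energy in the gas phase, the change from B3LYP-D3(BJ)/def2-SVP to M06-2X/6-31G(d)//B3LYP-D3(BJ)/def2-SVP raises the barrier, counted from the separated molecules, by 4.5 kcal/mol. Keeping that functional and changing the basis set, in electronic energy in the gas phase, the change from B3LYP-D3(BJ)/def2-SVP to M06-2X/def2-TZVP//B3LYP-D3(BJ)/def2-SVP raises the barrier, counted from the separated molecules, by 7.6 kcal/mol. With a different functional on that same basis set, in electronic energy in the gas phase, the change from B3LYP-D3(BJ)/def2-SVP to ωB97M-V/def2-TZVP//B3LYP-D3(BJ)/def2-SVP raises the barrier, counted from the separated molecules, by 7.9 kcal/mol.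

Now the barriers, in the same order. The geometry's own level assigns the step a barrier of 14.2 kcal/mol at B3LYP-D3(BJ)/def2-SVP in the gas phase, in electronic energy, above the separated molecules. The first single-point level gives a barrier of 18.7 kcal/mol at M06-2X/6-31G(d)//B3LYP-D3(BJ)/def2-SVP in the gas phase, in electronic energy, above the separated molecules. Next in the series stands a barrier of 21.8 kcal/mol at M06-2X/def2-TZVP//B3LYP-D3(BJ)/def2-SVP in the gas phase, in electronic energy, above the separated molecules. The series closes with a barrier of 22.1 kcal/mol at ωB97M-V/def2-TZVP//B3LYP-D3(BJ)/def2-SVP in the gas phase, in electronic energy, above the separated molecules.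

What remains is the energy between the two ends of the step, the separate `CC1=CC=CCC1` and `CC#CC#N` on one side and `CC1=C(C#N)[C@]2(C)C=C[C@H]1CC2` on the other. The geometry's own level assigns the step a -49.4 kcal/mol reaction energy at B3LYP-D3(BJ)/def2-SVP in the gas phase, in electronic energy, between the separate, relaxed molecules of the two sides. The first single-point level gives a -53.6 kcal/mol reaction energy at M06-2X/6-31G(d)//B3LYP-D3(BJ)/def2-SVP in the gas phase, in electronic energy, between the separate, relaxed molecules of the two sides. Next in the series stands a -47.9 kcal/mol reaction energy at M06-2X/def2-TZVP//B3LYP-D3(BJ)/def2-SVP in the gas phase, in electronic energy, between the separate, relaxed molecules of the two sides. The series closes with a -52.8 kcal/mol reaction energy at ωB97M-V/def2-TZVP//B3LYP-D3(BJ)/def2-SVP in the gas phase, in electronic energy, between the separate, relaxed molecules of the two sides.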